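The drawn reaction `[CH:1]#[N+:3][NH-:2].C1C[C:5](=[O:9])CCO1>>C1C[C:5]2(CCO1)[NH:2][N:3]=[CH:1][O:9]2` joins a chain of three heavy atoms to a cyclic ketone. Partner A is `[CH:1]#[N+:3][NH-:2]`, which bears C1, N2 and N3, and partner B is `[O:9]=[C:5]1CCOCC1`, which bears C5 and O9. In partner A, C1 carries one hydrogen and a triple bond to N3. N3 bears the formal positive charge, and N2, with one hydrogen of its own, bears the formal negative charge. Nothing else is attached to this chain. In partner B, C5 is the carbonyl carbon, doubly bonded to O9 and flanked by two methylene groups. Each of those groups leads through a second methylene group to an ether oxygen, which closes a six-membered ring.

Two bonds have to form: C1-O9 and N2-C5. In the same step, O9-C5 drops to a single bond, and C1-N3 is drawn as a double bond in the product. The product `C1=NNC2(CCOCC2)O1` holds a new five-membered ring beside the old six-membered one, and the two rings share one carbon. As drawn, from left to right, this step is a 1,3-dipolar cycloaddition of a nitrile imine to a carbonyl group.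

The drawing leaves several questions open. How long are the new bonds at the saddle point, and how far has each come? Do they change along one path, or does one wait for the other? Which partner gives electrons? How high is the barrier, and where does the step end?

In the calculation, the reacting atoms form a ring of five atoms at the transition state, with C1-O9 at 2.10 Å and N2-C5 at 2.15 Å at the transition state. For comparison, the finished ring has C1-O9 measuring 1.36 Å at the product end of the path and N2-C5 measuring 1.48 Å. By bond order is meant the Wiberg bond order in the IAO basis, by charge the IAO charge, at B3LYP-D3(BJ)/def2-SVP. C1-O9 stands at 23% of its change in bond order at the transition state, and N2-C5 stands at 31% of its change in bond order. The two multiple bonds under change carry a bond order of 2.18 for C1-N3 and a bond order of 1.56 for O9-C5. On average the two forming bonds stand at 27% of their change in bond order, and the saddle point is early. As for the course of the path, the path has a single stage, and along the path N2-C5 and C1-O9 change together.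

Now the direction of electron flow. Partner A has given up 0.12 e of charge at the transition state, and partner B has taken up 0.12 e of charge at the transition state. Among the frontier orbitals, the gap from the HOMO of partner B to the LUMO of partner A at B3LYP-D3(BJ)/def2-SVP, 6.1 eV, is larger than the gap from the HOMO of partner A to the LUMO of partner B at B3LYP-D3(BJ)/def2-SVP, 5.8 eV.

What remains is the energy of the step. Unless something else is named, an energy here is a free energy (low modes after Grimme, 1 atm) at ωB97M-V/def2-TZVP on geometries from B3LYP-D3(BJ)/def2-SVP in the gas phase, and a barrier is counted from the separated molecules. The calculation gives a barrier of 22.3 kcal/mol in free energy (low modes after Grimme, 1 atm) above the separated molecules at ωB97M-V/def2-TZVP//B3LYP-D3(BJ)/def2-SVP in the gas phase. For the step as a whole, the computed result is a -38.1 kcal/mol reaction energy in free energy (low modes after Grimme, 1 atm) between the separate, relaxed molecules of the two sides at ωB97M-V/def2-TZVP//B3LYP-D3(BJ)/def2-SVP in the gas phase.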